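I start at the reactant end of the path, with the two partners as drawn. The whole step goes on the page first: `[F:5][C:6][Cl:9].COc1cccc([SiH:3](C)C)c1>>COc1cccc([Si:3](C)(C)[C@@H:6]([F:5])[Cl:9])c1`. The carbene is `[F:5][C:6][Cl:9]`. Its carbon, C6, has two neighbours, F5 and Cl9. The hydrosilane is `COc1cccc([SiH:3](C)C)c1`. Its silicon, Si3, has four neighbours: H3, two methyl groups and a benzene ring. That ring also bears a methoxy group, and the two substituents stand meta to each other.

The step drawn here, read from left to right, is an insertion of a singlet carbene into the Si-H bond of a hydrosilane.

Now I read the changes off the two sides. On the right, C6 holds four different neighbours: F5, Cl9, the former H3 and Si3. So two bonds form, C6-Si3 and C6-H3. One bond breaks, Si3-H3. F5 and Cl9 stay on C6 on both sides of the arrow. The methyl groups and the ring stay on Si3 in the same way. That settles the list of changes, and I commit to it. What stays open I take as the path reaches it.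

I fix my terms. What follows is electronic energy at B3LYP-D3(BJ)/def2-SVP in the gas phase, with each barrier counted from the complex of the two partners, wherever nothing else is named. Bond orders are Wiberg bond orders in the IAO basis and charges are IAO charges.

I put my eye on C6 and on its two coming partners, Si3 and H3. The point at 24% of the stretch of the path in which the bonds change has an electronic energy at B3LYP-D3(BJ)/def2-SVP in the gas phase of 2.8 kcal/mol above the complex of the two partners, with 2.85 Å for C6-Si3 (bond order 0.10), 2.03 Å for C6-H3 (0.12), 1.50 Å for Si3-H3 (0.79).

Where does the transition state lie? The transition state comes at 64% of the stretch of the path in which the bonds change. What do C6-Si3, C6-H3 and Si3-H3 look like at that spot? The point at 64% of the stretch of the path in which the bonds change has an electronic energy at B3LYP-D3(BJ)/def2-SVP in the gas phase of 5.5 kcal/mol above the complex of the two partners, with 2.36 Å for C6-Si3 (bond order 0.29), 1.68 Å for C6-H3 (0.35), 1.55 Å for Si3-H3 (0.58).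

How high is that saddle point? The calculation places it at a barrier of 5.5 kcal/mol above the complex of the two partners, in electronic energy at B3LYP-D3(BJ)/def2-SVP in the gas phase. Beside it stands a barrier of 6.4 kcal/mol above the complex of the two partners, in electronic energy at ωB97M-V/def2-TZVP//B3LYP-D3(BJ)/def2-SVP in the gas phase.

How far have the three bonds moved by that point? The three forming and breaking bonds have made 35% of their change in bond order at the transition state, on average: by that measure (under 40% early, over 60% late) it is early; where it lies on the way, in per cent of the stretch, is another measure. And how do C6-H3 and Si3-H3 stand against each other there? C6-H3 and Si3-H3 are about equally far along at the transition state.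

Do the bonds change together or one after the other? Along the path C6-H3 and C6-Si3 change together. Where does each of the three bonds pass its midpoint? C6-Si3 has made half of its change by 75% of the stretch of the path in which the bonds change, C6-H3 has made half of its change by 71% of that stretch and Si3-H3 has made half of its change by 72% of that stretch.

Next I look at H3 and its two neighbours, Si3 and C6. The point at 97% of the stretch of the path in which the bonds change has an electronic energy at B3LYP-D3(BJ)/def2-SVP in the gas phase of 24.7 kcal/mol below the complex of the two partners, with 2.05 Å for C6-Si3 (bond order 0.72), 1.12 Å for C6-H3 (0.91), 2.14 Å for Si3-H3 (0.04). At 97% of that stretch the path is not yet at its end: the energy there lies 46.6 kcal/mol above the minimum at the product end of the path. The calculation gives a reaction energy of -71.3 kcal/mol between the minima at the two ends of the path, in electronic energy at B3LYP-D3(BJ)/def2-SVP in the gas phase.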